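Which bonds change in the step `CC(C)[CH2:5]/[CH:2]=[CH:7]\[CH:3]=[CH2:8]>>CC(C)/[CH:5]=[CH:2]/[CH:7]=[CH:3]\[CH3:8]`, and what barrier does the calculation give for it?

The bond to be made is H5-C8 and the bond to be broken is H5-C5. As drawn, from left to right, this step is a [1,5]-sigmatropic hydrogen shift.

The reactant is an open-chain conjugated diene whose reacting chain runs C5, C2, C7, C3, C8, with an isopropyl group on C5. C5 is a saturated methylene carbon: it bears two hydrogens, H5 among them, besides the isopropyl group and C2. C2 and C7 are joined by a double bond, drawn cis, with C5 and C3 on the same side of it. C7 and C3 are linked by the single bond between the two double bonds. C3 and C8 are joined by a further double bond, and C8 is the terminal methylene end of the chain. The structures are neutral hydrocarbons, and they carry no heteroatom and no formal charge. H5 leaves C5 and ends on C8, the two ends of this five-carbon chain. Four carbon-carbon bonds change their order in the same step. C5-C2 rises to a double bond and C7-C3 rises to a double bond, while C2-C7 drops to a single bond and C3-C8 drops to a single bond. The product is again a conjugated diene. Its new double bond C5-C2 is drawn trans, and its new double bond C7-C3 is drawn cis. C5 now bears one hydrogen and the isopropyl group, and C8 is a methyl carbon holding the former H5.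

Geometries from B3LYP-D3(BJ)/def2-SVP; on them electronic energies in the gas phase, barriers from the reactant at its lowest located minimum. 35.1 kcal/mol at B3LYP-D3(BJ)/def2-SVP, 36.5 kcal/mol at B3LYP-D3(BJ)/def2-TZVP: this step's barrier moves by +1.4 kcal/mol between the two. Eight of ten of the 502 steps of its class computed alike show a move between +0.7 kcal/mol and +1.9 kcal/mol, with a median of +1.4 kcal/mol: this step lies inside that span. For a next step of this class computed alike: add the class's median to the barrier at B3LYP-D3(BJ)/def2-SVP and allow for 0.7 kcal/mol: so near the sum came to the barrier at B3LYP-D3(BJ)/def2-TZVP in eight of ten or more of these steps. Tried on this step: 36.5 kcal/mol expected, 36.5 kcal/mol found at B3LYP-D3(BJ)/def2-TZVP: off by 0.0 kcal/mol, inside the allowance.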